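`[CoH:5]<-1(<-[P:4](C)(C)C)(<-[CH2:3]=[CH:1]1COC(=O)c1c(scc1)NC([C@H]1NCCC1)=O)(<-[C-]#[O+])<-[C-]#[O+]`

My organic partner is an allyl ester, and its alkene sits side-on on Co5 through C1 and C3. The ester belongs to a thiophene acid, and the thiophene also carries a proline amide. Here is the step: `[CoH:5]<-1(<-[P:4](C)(C)C)(<-[CH2:3]=[CH:1]1COC(=O)c1c(scc1)NC([C@H]1NCCC1)=O)(<-[C-]#[O+])<-[C-]#[O+]>>[Co:5](<-[C-]#[O+])(<-[C-]#[O+])([C@@H:1](COC(=O)c1ccsc1NC([C@H]1NCCC1)=O)[CH3:3])<-[P:4](C)(C)C`. The drawing shows an insertion of an alkene into a cobalt-hydrogen bond that gives the branched alkyl. I read the metal first. The ligands on Co5 at the start include trimethylphosphine and two carbon monoxide ligands. H5 sits on Co5 as well. The neural network potential OrbMol v2 supplied the structures and energies; OrbMol v2 imitates ωB97M-V/def2-TZVPD, and a small network trained at that level on similar steps corrected both geometries and energies. What moves in this step? C3-H5 forms, and Co5-H5 and Co5-C3 pass into an agostic contact. The drawing leaves it out, but at the end H5 and C3 are still held by Co5, an agostic contact.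

The forecaster had the structures, the type of step, the method and a remark on the start, and no number. The forecaster judged the metal a crowded centre with a full electron count, and it reasoned that the strongly donating phosphine opposite H5 made that hydrogen mobile. It reasoned that the alkene had to turn about the metal before H5 could reach C3, and that the carbonyls made this turn costly by holding the alkene in its starting orientation. It expected the saddle point to combine that turn with the hydrogen shift. It judged the product an electron-poor alkyl relieved by an agostic contact, and it expected a fairly late transfer with H5 still bridging to the metal. It reasoned that placing the metal on C1 brought the ester arm toward the phosphine and carbonyls at a mild cost in strain, while the oxygen on the allylic carbon slightly helped the metal hold C1. It expected the thiophene and the proline amide to matter little, and it settled on a moderate barrier.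

Now I turn to the calculation. How is Co5 arranged? On Co5, P4 starts opposite H5, and at the end it stands beside H5. At the start the alkene lies across the line from Co5 to H5, so its turn is part of the climb. What does the climb cost? The scale is gas-phase electronic energy, from the starting minimum. I read off an activation barrier of 9.3 kcal/mol. One starting conformer lies behind the barrier. How did the forecast do on that? For the barrier the forecast came to 13.0 kcal/mol, 3.7 kcal/mol too high. And the overall balance? End minus start is 0.9 kcal/mol, too little to call one the lower. The electronic energies include no zero-point energy, while a hydrogen moves in this step.

Now the atoms. Where is the new bond along its path? C3-H5 is 1.65 Å at the top and 1.16 Å at the finish. The guess for C3-H5 at the saddle point, 1.68 Å, was 0.03 Å too long. What happens on the metal side of H5? Co5-H5 is 1.46 Å at the outset, 1.49 Å at the top and 1.77 Å at the finish. The guess for Co5-H5 in the transition structure, 1.55 Å, was 0.06 Å too long. What of C3 on the metal side? Co5-C3 moves from 2.05 Å at the outset to 2.10 Å at the top and to 2.22 Å at the finish. The alkene has its own story. At the outset C1-C3 is 1.40 Å, at the top 1.41 Å, at the finish 1.50 Å. Going by Co5-H5 and C1-C3, the top lies earlier than the fairly late transfer that the forecaster expected. What of C1? At the top Co5-C1 is 2.05 Å, at the finish 1.95 Å. What shape does the top take? The angle C1-Co5-H5 is 88° at the top, and the angle Co5-H5-C3 is 84° at the top. What lies outside this step? This is a single step of the cycle, from a complex taken as formed. The complex was taken as a singlet throughout. Forms with the ligands rearranged were not computed. No other reactive group of the molecule was tried. The drawing fixed which carbon ends on cobalt, and the calculation did not choose it.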